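Which bonds change in `CC(=O)OCc1ccc([CH2:8][c:3]2[n:9][o:1][c:7](=O)[o:6]2)cc1>>CC(=O)OCc1ccc([CH2:8][N:9]=[C:3]=[O:6])cc1.O=[C:7]=[O:1]`, and how high is the barrier of this step?

The reactant is built on a para-phenylene ring with two substituents. One substituent is an acetoxymethyl group, and its ester appears unchanged on both sides of the arrow. The other substituent is the methylene carbon C8, which is bonded to C3 of a five-membered ring. That ring contains two carbons, two oxygens and one nitrogen, in the sequence C3, N9, O1, C7, O6 and back to C3. C3 therefore bears the methylene group and has N9 and O6 as its neighbours in the ring. C7 lies between the two ring oxygens and also carries a carbonyl oxygen without a label.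

The product side shows a different connection. In the larger product, C8 is bonded to N9, N9 to C3, and C3 to O6, which makes an isocyanate group on the methylene carbon. O1 and C7 appear in carbon dioxide, along with the unlabelled oxygen. The five-membered ring is gone, and the phenylene ring and the ester take part in none of the changes.

Comparing the two sides gives the bond changes. C8 exchanges its partner: C8-C3 breaks and C8-N9 forms. N9-O1 and C7-O6 also break, and this releases the carbon dioxide. O1-C7 rises to a double bond, and C3-O6 rises to a double bond in the isocyanate group. In all, one bond forms and three break, while N9 stays attached to C3. The remaining question is the height of the barrier to this rearrangement.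

No structure was relaxed in a solvent: each number there rests on single points at the gas-phase geometries and is set against the gas phase; energies are electronic, at B3LYP-D3(BJ)/def2-SVP, the barrier counted from the minimum at the reactant end of the path; 0.5 kcal/mol or less counts as about the same. The calculation finds a barrier of 37.5 kcal/mol in the gas phase for this step. With the conductor-like model, acetonitrile raises the barrier by 1.0 kcal/mol; toluene raises it by 0.5 kcal/mol: the second counts as about the same as in the gas phase. With SMD, acetonitrile raises the barrier by 1.1 kcal/mol; toluene raises it by 0.7 kcal/mol. The conductor-like model and SMD lie within 0.5 kcal/mol of each other in the barrier, for each solvent. By charge is meant the IAO charge. The labelled atoms are the methylene carbon C8 and the ring atoms C3, N9, O1, C7 and O6 as drawn in the reactant; at them C8-N9 forms, C8-C3, N9-O1 and C7-O6 break, and C3-O6 and O1-C7 rise to double bonds. Signs aside, the labelled atoms bear 0.35 e more charge at the transition state than at the reactant end of the path. In every 100 steps computed alike whose labelled atoms bear over 0.10 e more charge, signs aside, at the transition state, acetonitrile in the conductor-like model lowers the barrier in 62, raises it in 17 and leaves it about the same in 21: this step belongs to the 17 with the higher barrier; in SMD acetonitrile raises this step's barrier.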